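How close can anyone come to this transition state with nothing but the structures in hand?

The forecaster saw the drawn reaction and was told which bonds change. It saw no number of the calculation: no energy, no length, no bond order. The reaction is `COc1ccc([C:4]#[N+:2][O-:7])cc1.O=C[C:6](Cl)=[CH2:3]>>COc1ccc([C:4]2=[N:2][O:7][CH2:3][C@:6]2(Cl)C=O)cc1`. The step drawn here, read from left to right, is a 1,3-dipolar cycloaddition of a nitrile oxide to an alkene. Partner A is `COc1ccc([C:4]#[N+:2][O-:7])cc1`, which bears N2, C4 and O7, and partner B is `[CH2:3]=[C:6](Cl)C=O`, which bears C3 and C6.

Read the left side first. C4 is triple-bonded to N2, N2 carries a formal positive charge, and O7 on N2 carries a formal negative one. C4 also bears a ring with a methoxy group. On the other molecule, C6 bears a chlorine and an aldehyde group, and it is double-bonded to the methylene end, C3. Two bonds form, C4-C6 and O7-C3, and they close a five-membered ring of C4, N2, O7, C3 and C6.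

The forecaster reasoned that the methoxy group would feed electron density into the nitrile oxide. It reasoned that the aldehyde group would withdraw density from the alkene and make C3 the most electrophilic site. It thought that the oxygen end of the dipole would carry the larger share of the donor orbital, so O7-C3 should be the shorter of the two contacts. The forecaster expected C4-C6 to stay longer, since C6 would become a quaternary center carrying both the chlorine and the aldehyde group. It argued that this pairing of partners should favour the addition. It also reasoned that the quaternary center, and the mismatch of joining the dipole carbon to the substituted alkene carbon, would push the barrier up again. The forecaster expected the ring formation to be incomplete at the saddle point, so the transition state should be early.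

Now to the calculation, beginning with the path. Along the path the bonds change in one stage. The optimised saddle point has C4-C6 measuring 2.27 Å at the transition state. The forecast of 2.32 Å for C4-C6 turned out 0.05 Å too long, which counts as a hit. At the oxygen end of the dipole the calculation has O7-C3 measuring 2.02 Å. The forecast of 2.15 Å for O7-C3 turned out 0.13 Å too long, which counts as a hit. In the finished ring the structure has C4-C6 measuring 1.52 Å at the product end of the path and O7-C3 measuring 1.43 Å.

For the progress of the bonds, bond orders are Wiberg bond orders in the IAO basis and charges are IAO charges, at B3LYP-D3(BJ)/def2-SVP. The saddle point carries a C4-C6 bond order of 0.25 at the transition state and an O7-C3 bond order of 0.37. Among the bonds already present, it carries a C4-N2 bond order of 2.10, a C6-C3 bond order of 1.48 and an N2-O7 bond order of 1.34. C4-C6 stands at 25% of its change in bond order, and O7-C3 stands at 39% of its change in bond order. On average the two forming bonds stand at 32% of their change in bond order. The blind forecast that the transition state would be early holds: the transition state is early.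

Now the energies. Unless something else is named, barriers are counted from the complex of the two partners and given in electronic energy, in the gas phase, at ωB97M-V/def2-TZVP//B3LYP-D3(BJ)/def2-SVP. The whole step comes with a reaction energy of -38.3 kcal/mol at ωB97M-V/def2-TZVP//B3LYP-D3(BJ)/def2-SVP in the gas phase, in electronic energy, between the minima at the two ends of the path.

Next, the cost of distorting each partner. The electronic distortion energy of partner B at B3LYP-D3(BJ)/def2-SVP in the gas phase, 6.7 kcal/mol, is smaller than that of partner A, 20.7 kcal/mol. The 20.7 kcal/mol of electronic energy to distort partner A, the 6.7 kcal/mol of electronic energy to distort partner B and the electronic interaction energy of -20.9 kcal/mol between them add up to the barrier of 6.5 kcal/mol in electronic energy above the separated molecules at B3LYP-D3(BJ)/def2-SVP in the gas phase.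

Last comes the climb from the complex, where the calculation gives a barrier of 16.2 kcal/mol at ωB97M-V/def2-TZVP//B3LYP-D3(BJ)/def2-SVP in the gas phase, in electronic energy, above the complex of the two partners. The blind forecast of 14.5 kcal/mol for the barrier in electronic energy above the complex of the two partners at ωB97M-V/def2-TZVP//B3LYP-D3(BJ)/def2-SVP in the gas phase turned out 1.7 kcal/mol too low, which counts as a hit.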